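Let us put the acid on the board, `O=[C:7]([OH:8])[CH:9]1CC[C:5]1=[O:1]`, and begin where the forecaster began. The forecaster thought at once of a cyclic hydrogen shift that expels carbon dioxide. The atoms O8, C7, C9, C5 and O1, closed by H8, make up the loop we draw around the reacting part. On the board the changes read simply. O1-H8 forms. O8-H8 breaks. C9-C7 breaks. What we are left with is the enol `OC1=CCC1` and `O=C=O`.

How did the forecast go from there? The forecaster reasoned that the two events would help each other. Electron density released at C9 was expected to move toward C5 and O1, and that should make O1 pull harder on H8. Loss of H8 from O8 should in turn let the carboxyl fragment relax toward its linear product. For the height of the barrier the forecaster argued from the small carbocycle. It reasoned that a new double bond inside that ring should cost extra on the way up. It thought that the gain from making carbon dioxide would work in the other direction, and it expected the hydrogen shift itself to be unhindered. The barrier was therefore expected in the upper part of the range the forecaster assumed for this kind of decarboxylation. For the geometry the forecaster pictured H8 between the two oxygens, close to the midpoint. The carbon-carbon bond was expected to be stretched clearly beyond a single bond but still short of severed. The transition state as a whole should, in the forecaster's view, be central.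

Now we turn to the optimised structures, and we take the geometry bond by bond. The reacting atoms form a ring of six atoms at the saddle point, and the calculation finds a single imaginary frequency of 449i cm-1 there. We start with the hydrogen. On the reactant side it sits on the acid oxygen, with an O8-H8 distance of 0.98 Å at the reactant end of the path. At the saddle point we find an O8-H8 distance of 1.54 Å at the transition state. The forecast of 1.20 Å for O8-H8 came out 0.34 Å too short. On the other side of H8 the structure has an O1-H8 distance of 1.05 Å, to be set beside an O1-H8 distance of 0.97 Å at the product end of the path.

Next we look at the carbon-carbon bond that releases the carbon dioxide. It begins with a C9-C7 distance of 1.52 Å at the reactant end of the path, and the saddle point has a C9-C7 distance of 1.81 Å at the transition state. On this length, the forecast of 2.15 Å for C9-C7 came out 0.34 Å too long.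

Lengths are one measure; how far has each bond come electronically? A word on definitions for that: by bond order is meant the Wiberg bond order in the IAO basis, by charge the IAO charge, at B3LYP-D3(BJ)/def2-SVP. In these terms O8-H8 has covered 75% of the way to its product bond order at the transition state, and O1-H8 has covered 74% of the way to its product bond order. For the third bond, C9-C7 has covered 42% of the way to its product bond order. Averaging over them, the three forming and breaking bonds have made 64% of their change in bond order on average. As to where that puts the saddle point on the path, the blind forecast that the transition state would be central does not hold: this is a late transition state.

That leaves the energy, and here we fix our convention: the level is ωB97M-V/def2-TZVP//B3LYP-D3(BJ)/def2-SVP in the gas phase and the energies are given in electronic energy, unless something else is named; a barrier is counted from the minimum at the reactant end of the path. Between the two ends the calculation gives a reaction energy in electronic energy between the minima at the two ends of the path at ωB97M-V/def2-TZVP//B3LYP-D3(BJ)/def2-SVP in the gas phase that comes to 7.2 kcal/mol. For the climb itself, on the geometries optimised at B3LYP-D3(BJ)/def2-SVP, the saddle point's and those of the minima on both sides, the barrier in electronic energy above the minimum at the reactant end of the path in the gas phase comes to 25.9 kcal/mol at B3LYP-D3(BJ)/def2-SVP, 28.7 kcal/mol at M06-2X/def2-TZVP and 29.7 kcal/mol at ωB97M-V/def2-TZVP. The blind forecast of 30.0 kcal/mol for the barrier in electronic energy above the minimum at the reactant end of the path at ωB97M-V/def2-TZVP//B3LYP-D3(BJ)/def2-SVP in the gas phase came out 0.3 kcal/mol too high, which counts as a hit.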